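`Brc1ccc([N+:3]([BH3-:7])=[CH2:2])cc1>>Brc1ccc([N:3]([BH2:7])[CH3:2])cc1`

`COc1ccc([N+:3]([BH3-:7])=[CH2:2])cc1>>COc1ccc([N:3]([BH2:7])[CH3:2])cc1`

The two reactions drawn here belong to one class: read from left to right, each is a hydride shift from boron to carbon in the Lewis adduct of a borane and an imine.

What stays the same in both reactions is the working part: a boron carrying three hydrogens, sitting on the nitrogen N3 of a carbon-nitrogen double bond whose other end is the methylene carbon C2. As drawn, N3 has a formal plus charge and B7 a formal minus charge. A benzene ring hangs on N3 in each starting molecule. In the 4-bromophenyl member and the 4-methoxyphenyl member alike, the H7-C2 bond forms and the B7-H7 bond breaks. In the same step C2-N3 drops to a single bond, and B7 is attached to N3 in the drawing on both sides. The one thing changed is the group on N3. It is a 4-bromophenyl ring in the 4-bromophenyl member and a 4-methoxyphenyl ring in the 4-methoxyphenyl member. That group sits directly on N3, an atom of the C2-N3 bond. The bromine or the methoxy oxygen itself is further off, on the ring carbon opposite the one bonded to N3. Each product is neutral: N3 carries a methyl group built from C2 and the former H7, the aryl ring, and a boron left with two hydrogens.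

For either member a barrier is the height above the reactant at its lowest located minimum; one set of geometries, from B3LYP-D3(BJ)/def2-SVP, serves both kinds of energy, and the harmonic frequencies come from there too; at 1.0 kcal/mol or less a gap counts as too close to call; the level B3LYP-D3(BJ)/def2-SVP and the gas phase apply to every barrier here; the free energies are for 298.15 K, each molecule taken as an ideal gas at 1 atm.

In electronic energy one finds a barrier of 26.4 kcal/mol for the 4-bromophenyl member and of 28.0 kcal/mol for the 4-methoxyphenyl member: the 4-bromophenyl member has the lower barrier, by 1.6 kcal/mol.

The barriers in free energy are 25.2 kcal/mol for the 4-bromophenyl member and 26.5 kcal/mol for the 4-methoxyphenyl member: the two lie 1.3 kcal/mol apart, and the 4-bromophenyl member has the lower barrier.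

The 4-bromophenyl member's barrier moves by -1.2 kcal/mol from electronic energy to free energy, the 4-methoxyphenyl member's by -1.5 kcal/mol; the 4-methoxyphenyl member's barrier less the 4-bromophenyl member's makes a gap of +1.6 kcal/mol before the change and of +1.3 kcal/mol after, a move of 0.3 kcal/mol.

Across 130 counted pairs of 95 reactions in this class, the same change of the kind of energy moves a barrier by 0.8 kcal/mol in the median and a pair's gap by 0.6 kcal/mol, sizes without sign; eight of ten gaps move by 1.3 kcal/mol or less; among the 83 pairs with a called gap in electronic energy the order is the same in free energy for 74, the other way round for none and too close to call for 9; this pair is one of those counted.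

As for a further pair of this class, the estimate of the gap in free energy is the gap in electronic energy, to within 1.3 kcal/mol in eight cases of ten; against a gap's 0.6 kcal/mol, a barrier's own median move is 0.8 kcal/mol: more, but not twice as much; these numbers are on the change of the kind of energy alone, not on how true the harmonic treatment is.

For this pair the gap's move is 0.3 kcal/mol: within the 1.3 kcal/mol that covers eight cases of ten; the 4-bromophenyl member has the lower barrier in electronic energy and in free energy alike: the order holds.

How often such an estimate holds was counted on some computed cases of the class; for further cases it may hold less often.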